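`FC(F)[CH2:5][OH:3].C/[CH:4]=[N:7]/C>>FC(F)[CH:5]=[O:3].C[CH2:4][NH:7]C`

`Brc1ccc([CH2:5][OH:3])cc1.C/[CH:4]=[N:7]/C>>Brc1ccc([CH:5]=[O:3])cc1.C[CH2:4][NH:7]C`

The two reactions drawn here belong to one class: read from left to right, each is an uncatalysed transfer of two hydrogens from an alcohol to an imine.

What stays the same in both reactions is the imine `C/[CH:4]=[N:7]/C`, whose C4 carries a methyl group and one hydrogen and whose N7 carries a methyl group, and the reacting core of the alcohol, in which C5 holds O3, H5 and one further hydrogen, with H3 on O3. In the difluoromethyl member the alcohol is `FC(F)[CH2:5][OH:3]`, with the difluoromethyl group bonded to C5. In the 4-bromophenyl member the alcohol is `Brc1ccc([CH2:5][OH:3])cc1`, with a benzene ring bonded to C5. This group on C5 is the one change between the members, and it sits directly on a reacting atom; none of its own atoms carries a label. The bromine of the 4-bromophenyl member stands further off, on the ring carbon opposite the one bonded to C5. In both reactions H5 passes from C5 to C4 and H3 passes from O3 to N7: H5-C4 and H3-N7 form, while H5-C5 and O3-H3 break. C5-O3 rises to a double bond and C4-N7 drops to a single bond. The imine becomes the secondary amine `C[CH2:4][NH:7]C` in both reactions, and the alcohol becomes the aldehyde `FC(F)[CH:5]=[O:3]` in the difluoromethyl member and `Brc1ccc([CH:5]=[O:3])cc1` in the 4-bromophenyl member.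

One set of geometries, from B3LYP-D3(BJ)/def2-SVP, serves both kinds of energy, and the harmonic frequencies come from there too; a gap is called only where it is larger than 1.0 kcal/mol; for either member a barrier is the height above the separated molecules; all barriers here come from one level, B3LYP-D3(BJ)/def2-SVP, in the gas phase; the free energies are for 298.15 K, each molecule taken as an ideal gas at 1 atm; at the saddle point the two molecules move as one: of two molecules' translation and rotation only one molecule's is left, and the free energy counts that loss where the electronic energy does not.

In electronic energy, the difluoromethyl member has a barrier of 17.1 kcal/mol and the 4-bromophenyl member one of 16.1 kcal/mol: the two lie 1.0 kcal/mol apart, too close to call.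

The barriers in free energy are 28.3 kcal/mol for the difluoromethyl member and 26.6 kcal/mol for the 4-bromophenyl member, a gap of 1.7 kcal/mol with the 4-bromophenyl member as the lower.

Going from electronic energy to free energy, the barrier of the difluoromethyl member moves by +11.2 kcal/mol, that of the 4-bromophenyl member by +10.5 kcal/mol; the gap, the 4-bromophenyl member's barrier less the difluoromethyl member's, goes from -1.0 kcal/mol to -1.7 kcal/mol: a move of 0.7 kcal/mol.

Across 166 counted pairs of 154 reactions in this class, the sizes of the moves have these medians: 10.4 kcal/mol for a barrier, 0.5 kcal/mol for a gap; for eight of ten gaps the move is 0.9 kcal/mol or less; among the 95 pairs with a called gap in electronic energy the order is the same in free energy for 77, the other way round for none and too close to call for 18; this pair is one of those counted.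

Should a further pair of this class come up, the estimate of the gap in free energy is the gap in electronic energy, to within 0.9 kcal/mol in eight cases of ten; against a gap's 0.5 kcal/mol, a barrier's own median move is 10.4 kcal/mol: twice as much or more; these numbers leave aside how near the harmonic treatment comes to the truth.

Worked on this pair: a move of 0.7 kcal/mol, within the 0.9 kcal/mol that eight of ten keep; and an order that cannot be called in electronic energy is called in free energy: the lower barrier is the 4-bromophenyl member's.

How often such an estimate holds was counted on some computed cases of the class; for further cases it may hold less often.

Outside that comparison, on the same geometries, the more reliable ωB97M-V/def2-TZVP gives electronic barriers of 28.2 kcal/mol for the difluoromethyl member and 26.5 kcal/mol for the 4-bromophenyl member.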